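The question: what barrier and what transition state belong to the step `[N-:7]=[N+:1]=[O:8].C/[CH:2]=[CH:9]/OC(F)(F)F>>C[C@@H:2]1[O:8][N:1]=[N:7][C@H:9]1OC(F)(F)F`?

The forecaster could see the two structures, the bonds that change, the level, the medium and what was asked, and it could see no number of the calculation. The step drawn here, read from left to right, is a 1,3-dipolar cycloaddition of nitrous oxide to an alkene. Partner A is `[N-:7]=[N+:1]=[O:8]`, which bears N1, N7 and O8, and partner B is `C/[CH:2]=[CH:9]/OC(F)(F)F`, which bears C2 and C9. Reading the drawing, the methyl group stands on C2 and the trifluoromethoxy group on C9. N1 keeps N7 and O8 as its neighbours throughout. O8-C2 forms and N7-C9 forms, so two bonds form. C2-C9 drops to a single bond, and O8-N1 drops to a single bond. The drawn product holds a ring of five atoms.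

The forecaster reasoned that partner A would be a poor dipole that resists bending, and that this should weigh on any addition to it. It reasoned that the ether oxygen on C9 should push pi density onto C2, which would make C2 the nucleophilic end of the alkene. The forecaster thought N7 would be the electrophilic end of the dipole and O8 the nucleophilic one. The forecaster judged the pairing of N7 with C9 and of O8 with C2 to be mismatched, since the nucleophilic carbon would meet the nucleophilic oxygen. It expected the trifluoromethyl group to blunt the donation of the ether oxygen. The forecaster concluded that the barrier should stand above that of the matched orientation.

The forecaster expected the two new bonds to form with similar progress. It reasoned that the more reactive dipole terminus and a smaller intrinsic carbon-nitrogen length (a mistaken premise, since a carbon-nitrogen single bond is normally longer than a carbon-oxygen one) should leave N7-C9 the shorter forming bond, and that O8-C2 should be the longer one. It reasoned that the strongly exothermic ring closure and the partial bending of the dipole should place the transition state midway along the path, which would make it central.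

The answer now comes from the calculation. The level is ωB97M-V/def2-TZVP//B3LYP-D3(BJ)/def2-SVP in the gas phase, the energies are given in electronic energy and a barrier is counted from the complex of the two partners, unless something else is named. How many stages does the path pass through? The path has a single stage. For the whole step the calculation finds a reaction energy that comes to -7.4 kcal/mol between the minima at the two ends of the path, in electronic energy at ωB97M-V/def2-TZVP//B3LYP-D3(BJ)/def2-SVP in the gas phase.

How high is the climb to the saddle point? Keeping the structures of the saddle point and of the minima on both sides as B3LYP-D3(BJ)/def2-SVP gave them, the barrier in electronic energy above the complex of the two partners in the gas phase is 30.9 kcal/mol at B3LYP-D3(BJ)/def2-SVP, 33.2 kcal/mol at M06-2X/6-31G(d), 34.7 kcal/mol at ωB97X-D/6-311+G(d,p), 34.8 kcal/mol at ωB97X-D/def2-SVP and 34.8 kcal/mol at ωB97M-V/def2-TZVP. The blind forecast of 29.0 kcal/mol for the barrier in electronic energy above the complex of the two partners at ωB97M-V/def2-TZVP//B3LYP-D3(BJ)/def2-SVP in the gas phase came out 5.8 kcal/mol too low.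

The cost of reshaping each partner comes next: the electronic distortion energy of partner B at B3LYP-D3(BJ)/def2-SVP in the gas phase, 12.1 kcal/mol, is smaller than that of partner A, 36.5 kcal/mol. Against that cost stands an electronic interaction energy of -21.1 kcal/mol between the two distorted partners at the transition state at B3LYP-D3(BJ)/def2-SVP in the gas phase. Turning to the frontier orbitals, the gap from the HOMO of partner A to the LUMO of partner B at B3LYP-D3(BJ)/def2-SVP, 9.5 eV, is larger than the gap from the HOMO of partner B to the LUMO of partner A at B3LYP-D3(BJ)/def2-SVP, 6.5 eV.

How far apart are the atoms of the new contacts? The optimised structure has an O8-C2 distance of 2.05 Å at the transition state. The forecast of 2.20 Å for O8-C2 came out 0.15 Å too long, which counts as a hit. At the other end of the dipole stands an N7-C9 distance of 2.02 Å. The forecast of 2.05 Å for N7-C9 came out 0.03 Å too long, which counts as a hit. The finished ring has an O8-C2 distance of 1.44 Å at the product end of the path and an N7-C9 distance of 1.48 Å.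

By bond order is meant the Wiberg bond order in the IAO basis, by charge the IAO charge, at B3LYP-D3(BJ)/def2-SVP. For the two new contacts, the bond order of O8-C2 at the transition state, 0.35, is smaller than that of N7-C9, 0.43. O8-C2 has made 38% of its change in bond order at the transition state, and N7-C9 has made 45% of its change in bond order. The two forming bonds have made 41% of their change in bond order on average, with a synchronicity of 0.91 at the transition state. Among the bonds that the partners bring along, the structure shows O8-N1 with a bond order of 1.38 at the transition state, C2-C9 with a bond order of 1.43 and N7-N1 with a bond order of 2.08.

The remaining question is where the saddle point lies along the path. The blind forecast that the transition state would be central holds: the saddle point is central.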